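At what point of its path does the saddle point of the step `C[C:4]#[N+:6][O-:3].C/[N:7]=[CH:5]/CC(F)F>>C[C:4]1=[N:6][O:3][C@H:5](CC(F)F)[N:7]1C` lie, and where does that point stand among the steps of its class?

The bonds change in a ring of five atoms at the saddle point: C4, N6 and O3 come from one molecule, C5 and N7 from the other. The step drawn here, read from left to right, is a 1,3-dipolar cycloaddition of a nitrile oxide to an imine.

The first partner, `C[C:4]#[N+:6][O-:3]`, is the nitrile oxide. Its reacting atoms form an open chain of C4, N6 and O3, with a triple bond C4-N6 and a single bond N6-O3. As drawn, N6 carries a formal positive charge and O3 a formal negative charge. C4 bears a methyl group, its only substituent. The second partner, `C/[N:7]=[CH:5]/CC(F)F`, is the imine, with a double bond N7-C5. N7 bears a methyl group. C5 bears one hydrogen and a methylene group, and that methylene is joined to a difluoromethyl group. The two fluorine atoms therefore stand on a carbon two bonds away from C5, and neither reacting atom of the imine carries fluorine itself.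

The product, `C[C:4]1=[N:6][O:3][C@H:5](CC(F)F)[N:7]1C`, holds all five reacting atoms in one ring and carries no formal charges. Two bonds form: C4-N7 joins the nitrile carbon to the imine nitrogen, and O3-C5 joins the oxygen of the nitrile oxide to the imine carbon. C4-N6 drops to a double bond, and N7-C5 drops to a single bond. N6-O3 is drawn as a single bond on both sides of the arrow. No drawn bond breaks, and no atom leaves or changes its partner molecule's substituents. In the product, C4 keeps its methyl group and is bonded to both N6 and N7. N7 keeps its methyl group and has three carbon neighbours: that methyl carbon, C4 and C5. O3 is bonded to N6 and C5. C5 has become a stereocentre, with O3, N7, its hydrogen and the difluoroethyl side chain around it.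

A bond's progress is the share made of its change in Wiberg bond order from end to end of the path; the energies, electronic, in the gas phase, at B3LYP-D3(BJ)/def2-SVP, count from the complex of the two partners. The barrier comes to 14.5 kcal/mol, the reaction energy to -32.7 kcal/mol. At the saddle point C4-N7 measures 2.01 Å (bond order 0.34) and O3-C5 measures 2.46 Å (bond order 0.16). There the two forming bonds have come 24% of their way on the mean; in its class, 35 steps computed alike, the median is 24% and eight of ten lie between 20% and 27%: this step lies inside that span. These steps split at their median reaction energy, -33.2 kcal/mol: the more downhill half has its saddle points at a median of 23%, the other half at 25%: in this class the bonds have come less far at the saddle points of the more downhill steps; this step is of the less downhill half. Beside two other classes computed alike, from the most downhill on, each with its median reaction energy and the median of how far the bonds have come at its saddle points: a 1,3-dipolar cycloaddition of a nitrile sulfide to a nitrile, 55 steps: -51.7 kcal/mol, 20%; this step's class, 35 steps: -33.2 kcal/mol, 24%; a 1,3-dipolar cycloaddition of a diazo compound to a nitrile, 53 steps: -10.0 kcal/mol, 33%. On a next step of this step's class allow for 4 points to either side of the class's median: eight of ten or more of its steps lie within that; less far the more downhill that next step is.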